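`CS(=O)(=O)/[CH:6]=[CH:4]/[CH:8]=[CH2:1].C[C:3]#[C:5]C#N>>CS(=O)(=O)[C@@H:6]1[CH:4]=[CH:8][CH2:1][C:3](C)=[C:5]1C#N`

`CC(=O)O/[CH:6]=[CH:4]/[CH:8]=[CH2:1].C[C:3]#[C:5]C#N>>CC(=O)O[C@H:6]1[CH:4]=[CH:8][CH2:1][C:3](C)=[C:5]1C#N`

As drawn, from left to right, either reaction is a Diels-Alder reaction with an alkyne as the dienophile.

A single group changes from one structure to the other: on C6, the methylsulfonyl member carries a methylsulfonyl group, bound through sulfur, and the acetoxy member carries an acetoxy group, bound through oxygen. Each diene is an open chain of four carbons, C1, C8, C4 and C6, with double bonds at C1-C8 and C4-C6 and a methylene end at C1. The partner is the same molecule in both members: an alkyne with the triple bond C3-C5, a methyl group on C3 and a cyano group on C5. Two bonds form, C1-C3 and C6-C5, and none breaks. In the same step C1-C8 drops to a single bond, C4-C6 drops to a single bond, C8-C4 rises to a double bond and C3-C5 drops to a double bond. The changed group stands directly on C6, an atom of the new bond C6-C5. Each product is a six-membered carbon ring with its double bonds at C8-C4 and C3-C5. There, C6 bears the changed group and one hydrogen and is drawn as a stereocentre. The methylsulfonyl member's product and the acetoxy member's product differ at that carbon alone.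

Both media use one set of geometries, optimised in the gas phase; a gap is called only where it is larger than 1.0 kcal/mol; all barriers here are electronic energies from one level, B3LYP-D3(BJ)/def2-SVP; for either member a barrier is the height above the separated molecules. The methylsulfonyl member's barrier stands at 19.0 kcal/mol and the acetoxy member's at 12.0 kcal/mol in the gas phase; between the two lies a gap of 7.0 kcal/mol, the acetoxy member being the lower. In a conductor-like polarizable continuum model of acetonitrile the calculation gives 19.8 kcal/mol for the methylsulfonyl member and 13.6 kcal/mol for the acetoxy member; between the two lies a gap of 6.2 kcal/mol, the acetoxy member being the lower. Set against the gas phase, the conductor-like model of acetonitrile moves the methylsulfonyl member's barrier by +0.8 kcal/mol and the acetoxy member's by +1.6 kcal/mol; with its sign, as the acetoxy member's barrier less the methylsulfonyl member's, the gap reads -7.0 kcal/mol and then -6.2 kcal/mol: a move of 0.8 kcal/mol. Among 89 counted pairs that 121 reactions of the class form, the sizes of the moves have these medians: 0.9 kcal/mol for a barrier, 0.4 kcal/mol for a gap; for eight of ten gaps the move is 0.9 kcal/mol or less; the order that is called in the gas phase, in 55 pairs, stands in the conductor-like model of acetonitrile in 51, is turned round in none and is too close to call in 4; this pair is among those counted. For a further pair of this class, what the gap is in the gas phase serves as the estimate in the conductor-like model of acetonitrile, and eight of ten stay within 0.9 kcal/mol of that; a single barrier is another matter: its median move, 0.9 kcal/mol, is at least twice the gap's, 0.4 kcal/mol; how true the continuum model is lies outside these numbers. For this pair the gap's move is 0.8 kcal/mol: within the 0.9 kcal/mol that covers eight cases of ten; the pair's order holds: the acetoxy member has the lower barrier in the gas phase and in the conductor-like model of acetonitrile.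

How often such an estimate holds was counted on some computed cases of the class; for further cases it may hold less often.

The gas-phase barriers are better taken from ωB97M-V/def2-TZVP, which on the same geometries gives 27.0 kcal/mol for the methylsulfonyl member and 19.0 kcal/mol for the acetoxy member.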